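Notes to self, groups around the reacting atoms first, in the step as drawn: `c1c(ccc(/[N:7]=[CH:3]/c2oc3cc(OC)cc(OC)c3c2C)c1)F.C1C[C@H]([N:8](C1)/[CH:6]=[CH:10]\C)[C:11]([OH:5])=O>>Fc1ccc(cc1)[NH:7][C@H:3](c1oc2cc(cc(c2c1C)OC)OC)[C@H:10](C)/[CH:6]=[N+:8]1\[C@@H](CCC1)[C:11](=O)[O-:5]`. C3 is the imine carbon; it carries the fused furan ring, and its partner N7 carries the fluorophenyl ring. C10 carries a methyl group and is double-bonded to C6. C6 sits on N8, the nitrogen of the five-membered ring, and the ring carbon next to N8 bears the carboxylic acid group, with C11, O5 and H5. Reading across the arrow: C3-C10 forms, N7-H5 forms, and H5-O5 breaks. C3-N7 turns into a single bond, C6-C10 turns into a single bond, and N8-C6 becomes a double bond. In the product N8 bears a formal positive charge and O5 a formal negative one, and C3 and C10 are both stereocentres.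

In kind, the step is an addition of a proline enamine to an imine.

How high is the barrier of this one saddle point? Which number do I get in another kind of energy, and which with another zero?

One convention for these notes: barriers count from the separate molecules, as gas-phase electronic energy, unless said otherwise. OrbMol v2 (a neural network potential) supplied both geometries and energies. The calculation gives a 4.9 kcal/mol barrier, in electronic energy, above the isolated molecules. The barrier rests on a single initial conformer.

Next kind of energy on hand: free energy. Treating low modes after Grimme means that each vibration's entropy lies between that of a harmonic oscillator and that of a free rotor, the softer the vibration, the closer to the rotor, while zero-point energy and enthalpy stay harmonic. The barrier counted from the isolated molecules grows by 17.4 kcal/mol as free energy (298 K and 1 atm, low modes treated after Grimme) takes the place of electronic energy. The saddle point then stands at a 22.3 kcal/mol barrier, in free energy, above the separate molecules.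

Now the zero. Two partners can be counted apart, or as the pair that they form. From the partners' complex the electronic barrier is 14.1 kcal/mol higher than from the separate molecules. The same saddle point shows a 19.0 kcal/mol barrier, in electronic energy, above the complex of both partners. Beside it stands a 21.3 kcal/mol barrier, in free energy, above the complex of the two partners.

This step has a reaction energy of 5.7 kcal/mol, in electronic energy, between the path's two minima (a count that starts at the reactant complex). The potential aims to copy ωB97M-V in def2-TZVPD. One shift fitted to DFT on similar steps lowered the energy of the saddle point by three tenths of a kcal/mol.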